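`C1[CH2:2][CH:7]1[C:1]#[CH:4]`

C4-C2 forms and C7-C2 breaks: these are the bonds drawn differently on the two sides of `C1[CH2:2][CH:7]1[C:1]#[CH:4]>>C1[CH2:2][CH:4]=[C:1]=[CH:7]1`. The reactant `[CH:4]#[C:1][CH:7]1C[CH2:2]1` carries an ethynyl group on a three-membered ring. C7 is the ring carbon that holds the alkyne carbon C1, and C4 is the terminal alkyne carbon, which bears H4.

What does this exchange do to the skeleton? The methylene carbon C2 leaves C7 and attaches to C4. The chain from C7 through C1 to C4 thus becomes part of the ring, and the product `C1=CCCC=1` is a five-membered ring.

What becomes of the multiple bonds? C1-C7 rises to a double bond. The triple bond C4-C1 is drawn as a double bond in the product, so C1 ends with a double bond on each side, both inside the ring. H4 stays on C4 throughout.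

Which atoms take part at the saddle point? There C2, C7, C1 and C4 form a four-membered ring of reacting atoms, and the bond C4-H4 lies outside it.

How high is the climb to that saddle point, and how does the number depend on the level that evaluates it? A convention comes before any energy: the level is B3LYP-D3(BJ)/def2-SVP in the gas phase and the energies are given in electronic energy, unless something else is named; a barrier is counted from the minimum at the reactant end of the path. The saddle point and the minima on both sides were optimised there, and every other level is a single point on those structures.

What does the dispersion term contribute? According to the calculation, at B3LYP-D3(BJ)/def2-SVP, in electronic energy, the D3(BJ) dispersion term moves the barrier, counted from the minimum at the reactant end of the path, by 0.9 kcal/mol, which counts as about the same.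

What happens on going to the next level? Here in electronic energy in the gas phase, the change from B3LYP-D3(BJ)/def2-SVP to M06-2X/def2-TZVP//B3LYP-D3(BJ)/def2-SVP moves the barrier, counted from the minimum at the reactant end of the path, by 0.6 kcal/mol, which counts as about the same.

And with the remaining level? In this case in electronic energy in the gas phase, the change from B3LYP-D3(BJ)/def2-SVP to ωB97M-V/def2-TZVP//B3LYP-D3(BJ)/def2-SVP lowers the barrier, counted from the minimum at the reactant end of the path, by 2.1 kcal/mol.

What, then, are the barriers themselves? With the levels in the same order, keeping the structures of the saddle point and of the minima on both sides as B3LYP-D3(BJ)/def2-SVP gave them, the barrier in electronic energy above the minimum at the reactant end of the path in the gas phase is 79.3 kcal/mol at B3LYP-D3(BJ)/def2-SVP, 80.2 kcal/mol at B3LYP/def2-SVP, 78.7 kcal/mol at M06-2X/def2-TZVP and 77.1 kcal/mol at ωB97M-V/def2-TZVP.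

Where does the product end of the path lie? The geometry's own level yields a 28.8 kcal/mol reaction energy in electronic energy between the minima at the two ends of the path at B3LYP-D3(BJ)/def2-SVP in the gas phase. With the dispersion term left out the computed value is a 30.1 kcal/mol reaction energy in electronic energy between the minima at the two ends of the path at B3LYP/def2-SVP//B3LYP-D3(BJ)/def2-SVP in the gas phase. The next single point returns a 38.0 kcal/mol reaction energy in electronic energy between the minima at the two ends of the path at M06-2X/def2-TZVP//B3LYP-D3(BJ)/def2-SVP in the gas phase. The remaining one comes out as a 31.7 kcal/mol reaction energy in electronic energy between the minima at the two ends of the path at ωB97M-V/def2-TZVP//B3LYP-D3(BJ)/def2-SVP in the gas phase.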